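At the reactant end of the path, before any bond has started to change, a nitrile ylide and an alkene are two separate molecules. The reaction as drawn is `[CH:3]#[N+:8][CH2-:1].CS[C:6](C)=[CH2:4]>>CS[C@@:6]1(C)[CH:3]=[N:8][CH2:1][CH2:4]1`. As drawn, from left to right, this step is a 1,3-dipolar cycloaddition of a nitrile ylide to an alkene. The ylide `[CH:3]#[N+:8][CH2-:1]` is a chain of three atoms. Its C3 bears one hydrogen and is joined by a triple bond to N8. N8 carries a formal positive charge and bears no hydrogen; its other neighbour is C1, a methylene end with a formal negative charge. Apart from these hydrogens, the ylide has no substituent on any of its three atoms. The alkene `CS[C:6](C)=[CH2:4]` has a terminal methylene carbon, C4, with two hydrogens and no other group, joined by a double bond to C6. C6 bears no hydrogen and carries two groups, a methyl group and a methylthio group. The sulfur stands directly on C6 and keeps its own methyl group throughout the step. Two bonds form in this step. C3-C6 forms between the hydrogen-bearing carbon of the ylide and the alkene carbon with the two groups. C1-C4 forms between the two methylene ends. No bond breaks as drawn. C6-C4 drops to a single bond. Where the ylide has its carbon-nitrogen triple bond, the product has a carbon-nitrogen double bond, and the formal charges on N8 and C1 are gone. The product is `CS[C@@:6]1(C)[CH:3]=[N:8][CH2:1][CH2:4]1`. Its ring has five members, four carbons and one nitrogen; three of these atoms come from the ylide and two from the alkene. Going round from C6, the ring runs through C3, N8, C1 and C4 and closes on C6. C3 keeps its one hydrogen, and C1 and C4 are now neighbouring methylene groups. C6 still carries the methyl and methylthio groups, now beside its two ring neighbours, and is drawn as a stereocentre of one configuration. Counted from the complex of the two partners, the energies are electronic, at B3LYP-D3(BJ)/def2-SVP in the gas phase; how far a bond has come is measured by the share made of its change in Wiberg bond order from end to end of the path. 11.6 kcal/mol up to the saddle point, -62.2 kcal/mol from end to end of the path. At the saddle point C3-C6 measures 2.42 Å (bond order 0.22) and C1-C4 measures 2.44 Å (bond order 0.26). On the mean the two forming bonds have come 24% of their way at the saddle point; the 166 steps of its class computed alike show a median of 23%, eight of ten between 17% and 27%: this step lies inside that span. Of these steps the half with a reaction energy of -61.9 kcal/mol or under has its saddle points at a median of 22%, the other half at 24%: in this class the bonds have come less far at the saddle points of the more downhill steps; this step is of the more downhill half. Taken class by class, 87 classes computed alike: the classes' saddle points lie at a median of 27% in the third with the most downhill median reaction energies (-107.9 kcal/mol to -31.5 kcal/mol), 39% in the middle third, 51% in the third at the uphill end (-9.5 kcal/mol to +39.7 kcal/mol); this step's class, at -61.9 kcal/mol, belongs to the first third; for related steps textbooks know this direction, the more downhill the earlier the saddle point, as the Hammond postulate. On a next step of this step's class allow for 6 points to either side of the class's median: eight of ten or more of its steps lie within that; less far the more downhill that next step is. For steps of this kind the more reliable ωB97M-V/def2-TZVP puts the reaction energy about 8 kcal/mol lower than B3LYP-D3(BJ)/def2-SVP does, which would make it about -70 kcal/mol for this step. At ωB97M-V/def2-TZVP the median reaction energy for this step's class would be about -70 kcal/mol in place of -61.9 kcal/mol.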